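`Oc1ccc2c(CN3CN2Cc2cc(OC[CH:3]=[CH2:8])[c:2]cc23)c1`

How close do C2 and C8 stand at the transition state of this step? The reaction as drawn is `Oc1ccc2c(CN3CN2Cc2cc(OC[CH:3]=[CH2:8])[c:2]cc23)c1>>[CH:3]1[CH2:8][c:2]2c(OC1)cc1CN3c4ccc(cc4CN(c1c2)C3)O`. The drawing shows a six-membered ring closure by an aryl radical on an allyl group. In the reactant, C2 is a ring carbon that carries the unpaired electron and bears no hydrogen. One of its ring neighbours bears a hydrogen, and the other carries the ether oxygen. That oxygen is joined to a methylene group, the methylene group is joined to C3, and C3 is doubly bonded to the terminal carbon C8. The hydroxyl group stands on the other benzene ring. Which bonds have to change? As drawn, C8-C2 forms and C8-C3 becomes a single bond. The new ring runs through C2, C8, C3, the methylene carbon, the oxygen and the oxygen-bearing ring carbon, and in the product C3 carries the unpaired electron. What do the two bonds look like at the saddle point, and what does that structure cost? For the forming bond, the calculation finds C8-C2 of length 2.33 Å at the transition state and C8-C2 at 1.51 Å at the path's end. The allyl double bond appears as C8-C3 at 1.32 Å at the path's start, C8-C3 at 1.35 Å at the transition state and C8-C3 at 1.48 Å at the end of the path. Now the energies: the scale is gas-phase free energy (1 atm, 298 K, low modes after Grimme), from the starting minimum. The neural network potential OrbMol v2 supplied energies and coordinates. The climb to the saddle point comes out as a barrier that comes to 6.9 kcal/mol. And where does the step finish? The ring closure carries a -37.3 kcal/mol reaction energy from start to end of the path. The path began from a single initial conformer. The potential aims to copy ωB97M-V/def2-TZVPD.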